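We start with the bonds that have to be made and broken, and for that we put the labelled step on the board: `CN(C)C(=O)[CH:6]=[N+:1]=[N-:2].COC[C:8]#[CH:7]>>COC[C:8]1=[CH:7][C@H:6](C(=O)N(C)C)[N:1]=[N:2]1`. Two bonds form, C6-C7 and N2-C8. No bond breaks in this drawing. C6 carries the dimethylamide group, and N2 is the end nitrogen of its chain of two nitrogens. C8 carries the methoxymethyl group, and C7 carries a hydrogen. C6-N1 drops to a single bond. C7-C8 is a triple bond in `C#CCOC` and a double bond in `COCC1=C[C@H](C(=O)N(C)C)N=N1`. That product holds a ring of five atoms, so two open molecules become one ring.

The step drawn here, read from left to right, is a 1,3-dipolar cycloaddition of a diazo compound to an alkyne.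

What we want from this step is its barrier, and that one word opens several questions. How high is the saddle point? From which starting point do we count it? How does the number move when the method changes on the same geometries? And what does a continuum medium do to it?

We fix a convention before any number: unless something else is named, barriers are counted from the separated molecules and given in electronic energy, in the gas phase, at ωB97M-V/def2-TZVP//B3LYP-D3(BJ)/def2-SVP. For the saddle point of this step we have a barrier of 18.8 kcal/mol in electronic energy above the separated molecules at ωB97M-V/def2-TZVP//B3LYP-D3(BJ)/def2-SVP in the gas phase.

Those separated molecules are one possible start. The two molecules also form a complex, a minimum of its own at the reactant end of the path. The same saddle point then stands at a barrier of 19.5 kcal/mol in electronic energy above the complex of the two partners at ωB97M-V/def2-TZVP//B3LYP-D3(BJ)/def2-SVP in the gas phase. How far apart do the two starting points lie on the method that produced the geometries? There, counted from the complex of the two partners the barrier in electronic energy at B3LYP-D3(BJ)/def2-SVP in the gas phase is 2.7 kcal/mol higher than counted from the separated molecules. The depth of the complex is no sharp number here: in a double-zeta basis close partners borrow each other's basis functions, and that lowers both the complex and the transition state by a few kcal/mol against the separated molecules.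

Now we hold the geometries still and change only the method. Side by side, the barrier in electronic energy above the separated molecules in the gas phase, always with the saddle point and the minima on both sides as optimised at B3LYP-D3(BJ)/def2-SVP, comes to 14.0 kcal/mol at B3LYP-D3(BJ)/def2-SVP, 16.8 kcal/mol at B3LYP-D3(BJ)/def2-TZVP, 20.5 kcal/mol at ωB97X-D/def2-TZVP and 18.8 kcal/mol at ωB97M-V/def2-TZVP. We can set two of these against the method of the geometries. In electronic energy in the gas phase, the change from B3LYP-D3(BJ)/def2-SVP to B3LYP-D3(BJ)/def2-TZVP//B3LYP-D3(BJ)/def2-SVP raises the barrier, counted from the separated molecules, by 2.8 kcal/mol. Likewise, in electronic energy in the gas phase, the change from B3LYP-D3(BJ)/def2-SVP to ωB97X-D/def2-TZVP//B3LYP-D3(BJ)/def2-SVP raises the barrier, counted from the separated molecules, by 6.5 kcal/mol.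

The medium comes last, with two continuum models for each of two solvents. For toluene, the barrier, counted from the separated molecules, rises by 1.5 kcal/mol on the way from the gas phase into a conductor-like polarizable continuum model of toluene, at B3LYP-D3(BJ)/def2-SVP, in electronic energy. With the second toluene model, the barrier, counted from the separated molecules, moves by 0.6 kcal/mol on the way from the gas phase into the SMD (solvation model based on density) continuum model of toluene, at B3LYP-D3(BJ)/def2-SVP, in electronic energy: the two values count as about the same. Turning to acetonitrile, the barrier, counted from the separated molecules, rises by 2.8 kcal/mol on the way from the gas phase into a conductor-like polarizable continuum model of acetonitrile, at B3LYP-D3(BJ)/def2-SVP, in electronic energy. With the second acetonitrile model, the barrier, counted from the separated molecules, rises by 1.9 kcal/mol on the way from the gas phase into the SMD (solvation model based on density) continuum model of acetonitrile, at B3LYP-D3(BJ)/def2-SVP, in electronic energy.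

Where does the step lead? The step has a reaction energy that comes to -46.8 kcal/mol in electronic energy between the minima at the two ends of the path at B3LYP-D3(BJ)/def2-SVP in the gas phase. The step shows a reaction energy that comes to -49.9 kcal/mol in electronic energy between the minima at the two ends of the path at ωB97M-V/def2-TZVP//B3LYP-D3(BJ)/def2-SVP in the gas phase.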